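`Clc1ccc([N:7]=[N+:4]=[N-:3])cc1.CO[CH:9]=[CH2:1]>>CO[C@H:9]1[N:7](c2ccc(Cl)cc2)[N:4]=[N:3][CH2:1]1`

`Clc1ccc([N:7]=[N+:4]=[N-:3])cc1.O=C[CH:9]=[CH2:1]>>O=C[C@@H:9]1[N:7](c2ccc(Cl)cc2)[N:4]=[N:3][CH2:1]1`

Read from left to right, both reactions drawn here are of one class: each is a 1,3-dipolar cycloaddition of an azide to an alkene.

What stays the same in both: the azide partner. A benzene ring with chlorine para to the azide holds N7 on a ring carbon; N7 is joined to the central N4, which carries the formal positive charge, and N4 to the terminal N3, which carries the formal negative charge. Both members also share the two-carbon alkene unit, C9 double-bonded to C1, with C1 a methylene end. The bond changes are the same too. Two bonds form, N7-C9 and N3-C1. C9-C1 drops to a single bond, and N7-N4 drops to a single bond. N3-N4 is drawn double on both sides. No bond breaks outright as drawn. The one change is the group on C9: the methoxy member has a methoxy group there, bound through its oxygen, and the formyl member has a formyl group, bound through its carbon. So the varied group sits directly on a reacting atom, one that gains a bond. Each product is a five-membered ring of N7, N4, N3, C1 and C9, with the chlorophenyl ring on N7 and the varied group on C9, next to N7.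

Both kinds of energy rest on the geometries computed at B3LYP-D3(BJ)/def2-SVP, and the harmonic frequencies are computed there too; at 1.0 kcal/mol or less a gap counts as too close to call; the numbers compared are barriers at B3LYP-D3(BJ)/def2-SVP in the gas phase; the zero of both barriers is the separated molecules; zero-point-corrected means that the zero-point energy of the harmonic vibrations is added to the electronic energy. The methoxy member's barrier stands at 12.5 kcal/mol and the formyl member's at 11.4 kcal/mol in electronic energy; the gap is 1.1 kcal/mol, and the lower barrier is the formyl member's. In the zero-point-corrected energy the barrier is 13.3 kcal/mol for the methoxy member and 12.6 kcal/mol for the formyl member, a gap of 0.7 kcal/mol: too close to call. From electronic energy to the zero-point-corrected energy the methoxy member's barrier moves by +0.8 kcal/mol and the formyl member's by +1.2 kcal/mol; the gap, the formyl member's barrier less the methoxy member's, goes from -1.1 kcal/mol to -0.7 kcal/mol: a move of 0.4 kcal/mol. Across 837 counted pairs of 758 reactions in this class, the same change of the kind of energy moves a barrier by 1.2 kcal/mol in the median and a pair's gap by 0.1 kcal/mol, sizes without sign; eight of ten gaps move by 0.2 kcal/mol or less; where the gap is called in electronic energy, in 487 pairs, the order holds in the zero-point-corrected energy in 466, turns in none and is too close to call in 21; this pair is among those counted. With a further pair of the class in view, the gap in electronic energy carries over to the zero-point-corrected energy as it is, within 0.2 kcal/mol in eight cases of ten; a single barrier is another matter: its median move, 1.2 kcal/mol, is at least twice the gap's, 0.1 kcal/mol; these numbers are on the change of the kind of energy alone, not on how true the harmonic treatment is. The gap of this pair moves by 0.4 kcal/mol, which lies beyond the 0.2 kcal/mol that covers eight cases of ten; the formyl member has the lower barrier in electronic energy; in the zero-point-corrected energy the two are too close to call.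

How often such an estimate holds was counted on some computed cases of the class; for further cases it may hold less often.

With the geometries unchanged, a better level, ωB97M-V/def2-TZVP, gives electronic barriers of 19.5 kcal/mol for the methoxy member and 18.2 kcal/mol for the formyl member.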